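The question is how high the barrier of this step is, and which of its several numbers carries that name. In `COC(=O)[c:2]1[cH:6][cH:7][cH:3]o1` the ester group sits on C2, next to the ring oxygen, while C3, the other ring carbon bonded to that oxygen, carries only hydrogen. In `[O:8]=[CH:9]C1CCC1` the cyclobutyl group sits on the carbonyl carbon C9, which is double bonded to O8. The step as drawn is `COC(=O)[c:2]1o[cH:3][cH:7][cH:6]1.C1CC([CH:9]=[O:8])C1>>COC(=O)[C@:2]12O[C@H:3]([CH:7]=[CH:6]1)[C@@H:9](C1CCC1)[O:8]2`. The step drawn here, read from left to right, is a hetero-Diels-Alder reaction of a diene with a heterodienophile. Two bonds form, C3-C9 and C2-O8. Along the way C7-C6 rises to a double bond, C9-O8 drops to a single bond, and C3-C7 and C6-C2 drop to single bonds.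

The forecaster reasoned that a carbonyl is a poor two-atom partner for this ring. From the structures the barrier should exceed that of the same ring adding to an alkene. It also expected the new sigma bonds to repay the cost of the bridged bicycle, so that the step would end below its reactants.

For what follows, the level is ωB97M-V/def2-TZVP//B3LYP-D3(BJ)/def2-SVP in the gas phase, the energies are given in electronic energy and a barrier is counted from the separated molecules, unless something else is named. The calculation finds a barrier of 26.9 kcal/mol at ωB97M-V/def2-TZVP//B3LYP-D3(BJ)/def2-SVP in the gas phase, in electronic energy, above the separated molecules. The blind forecast of 30.0 kcal/mol for the barrier in electronic energy above the separated molecules at ωB97M-V/def2-TZVP//B3LYP-D3(BJ)/def2-SVP in the gas phase turned out 3.1 kcal/mol too high.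

Now the kind of energy changes, one term at a time. Zero-point energy is the vibrational energy that a molecule keeps even at absolute zero. Once this term enters, the climb comes out as a barrier of 28.2 kcal/mol at ωB97M-V/def2-TZVP//B3LYP-D3(BJ)/def2-SVP in the gas phase, in electronic energy with zero-point energy, above the separated molecules. Enthalpy brings a barrier of 27.5 kcal/mol at ωB97M-V/def2-TZVP//B3LYP-D3(BJ)/def2-SVP in the gas phase, in enthalpy, above the separated molecules. Turning to free energy, the saddle point stands at a barrier of 41.9 kcal/mol at ωB97M-V/def2-TZVP//B3LYP-D3(BJ)/def2-SVP in the gas phase, in free energy (harmonic, 1 atm), above the separated molecules. The treatment of low modes then gives a barrier of 42.5 kcal/mol at ωB97M-V/def2-TZVP//B3LYP-D3(BJ)/def2-SVP in the gas phase, in free energy (low modes after Grimme, 1 atm), above the separated molecules. The standard state is the last term, and the harmonic treatment there shows a barrier of 40.0 kcal/mol at ωB97M-V/def2-TZVP//B3LYP-D3(BJ)/def2-SVP in the gas phase, in free energy (harmonic, 1 M), above the separated molecules. Its low-mode counterpart is a barrier of 40.6 kcal/mol at ωB97M-V/def2-TZVP//B3LYP-D3(BJ)/def2-SVP in the gas phase, in free energy (low modes after Grimme, 1 M), above the separated molecules.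

The next question is where the count starts. The two partners can also form a complex, and that complex can serve as the zero in place of the separated molecules. From this zero the same saddle point has a barrier of 31.7 kcal/mol at ωB97M-V/def2-TZVP//B3LYP-D3(BJ)/def2-SVP in the gas phase, in electronic energy, above the complex of the two partners. Zero-point energy brings a barrier of 32.4 kcal/mol at ωB97M-V/def2-TZVP//B3LYP-D3(BJ)/def2-SVP in the gas phase, in electronic energy with zero-point energy, above the complex of the two partners. Enthalpy gives a barrier of 31.0 kcal/mol at ωB97M-V/def2-TZVP//B3LYP-D3(BJ)/def2-SVP in the gas phase, in enthalpy, above the complex of the two partners. Free energy comes to a barrier of 36.0 kcal/mol at ωB97M-V/def2-TZVP//B3LYP-D3(BJ)/def2-SVP in the gas phase, in free energy (harmonic, 1 M), above the complex of the two partners. The low-mode treatment yields a barrier of 34.5 kcal/mol at ωB97M-V/def2-TZVP//B3LYP-D3(BJ)/def2-SVP in the gas phase, in free energy (low modes after Grimme, 1 M), above the complex of the two partners.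

The path leads on to the bridged product `COC(=O)[C@@]12C=C[C@@H](O1)[C@@H](C1CCC1)O2`. The step has a 10.3 kcal/mol reaction energy at ωB97M-V/def2-TZVP//B3LYP-D3(BJ)/def2-SVP in the gas phase, in electronic energy, between the minima at the two ends of the path. The geometry level has an 18.7 kcal/mol reaction energy at B3LYP-D3(BJ)/def2-SVP in the gas phase, in electronic energy, between the minima at the two ends of the path. The separated species have a 5.0 kcal/mol reaction energy at ωB97M-V/def2-TZVP//B3LYP-D3(BJ)/def2-SVP in the gas phase, in electronic energy, between the separate, relaxed molecules of the two sides. The blind forecast of -6.0 kcal/mol for the reaction energy in electronic energy between the separate, relaxed molecules of the two sides at ωB97M-V/def2-TZVP//B3LYP-D3(BJ)/def2-SVP in the gas phase turned out 11.0 kcal/mol too low.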